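`Cl/[CH:1]=[CH:4]/[CH:9]=[CH2:6].COC(=O)[C:3](Br)=[CH2:8]`

Put yourself in the forecaster's seat, with nothing but the two drawn molecules in front of you. The forecaster thought at once of a cycloaddition between a four-carbon chain with two double bonds and a single alkene. Look at what is drawn. One molecule has chlorine at one end of its chain, on C1, and a plain methylene end at C6. The other has bromine and the ester group both on C3, and a plain methylene end at C8. To fix the names: partner A is `[CH2:6]=[CH:9]/[CH:4]=[CH:1]/Cl`, which bears C1, C4, C6 and C9, and partner B is `[CH2:8]=[C:3](Br)C(=O)OC`, which bears C3 and C8. The whole change, with labels, is `Cl/[CH:1]=[CH:4]/[CH:9]=[CH2:6].COC(=O)[C:3](Br)=[CH2:8]>>COC(=O)[C@@:3]1(Br)[C@@H:1](Cl)[CH:4]=[CH:9][CH2:6][CH2:8]1`. Two new bonds are needed, C6-C8 and C1-C3, and they close a six-membered carbon ring in the product.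

Which of the two new bonds would come further by the top of the climb? The forecaster reasoned that chlorine on C1 pushes electron density toward the other end of the chain, so that C6 should be the end that attacks. It reasoned that the ester group pulls density out of the alkene, so that C8 should be the end that is attacked. The forecaster concluded that the contact between the two methylene ends should be the tighter one at the transition state. The contact between C1 and C3 was expected to stay open, since both carbons carry substituents. How high would the climb be? The forecaster judged that both reactants are only moderately activated, and it guessed a barrier to suit that. Because one contact was expected to be wide open and the other only partly closed, the forecaster pictured an early transition state.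

Now to the calculation, and you begin with the geometry. The reacting atoms form a ring of six atoms at the saddle point, in the endo arrangement with the ester carbonyl group s-cis to the reacting double bond beside it, and the path has a single stage. Where do the two methylene ends stand? The optimised saddle point has a C6-C8 distance of 1.99 Å at the transition state. On that contact, the forecast of 2.12 Å for C6-C8 is 0.13 Å longer than the calculated value and counts as a hit. And the substituted ends? There you find a C1-C3 distance of 2.68 Å. The forecast of 2.60 Å for C1-C3 is 0.08 Å shorter than the calculated value and counts as a hit. For scale, the finished ring carries a C6-C8 distance of 1.54 Å at the product end of the path and a C1-C3 distance of 1.57 Å.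

Lengths are one measure; you also want to know how far each bond has come electronically. One convention is needed: bond orders are Wiberg bond orders in the IAO basis and charges are IAO charges, at B3LYP-D3(BJ)/def2-SVP. By that measure C6-C8 stands at 50% of its change in bond order at the transition state, while C1-C3 stands at 19% of its change in bond order. Put across both bonds, on average the two forming bonds stand at 34% of their change in bond order. What does the charge do between the two molecules? In the computed structure partner A has given up 0.13 e of charge at the transition state.

Then the energies, and again a convention comes before anything else: the level is ωB97M-V/def2-TZVP//B3LYP-D3(BJ)/def2-SVP in the gas phase and the energies are given in electronic energy with zero-point energy, unless something else is named; a barrier is counted from the separated molecules. What does it cost to bend each molecule into shape, and what comes back? In the decomposition, the 16.2 kcal/mol of electronic energy to distort partner A, the 10.4 kcal/mol of electronic energy to distort partner B and the electronic interaction energy of -19.4 kcal/mol between them add up to the barrier of 7.2 kcal/mol in electronic energy above the separated molecules at B3LYP-D3(BJ)/def2-SVP in the gas phase. Does a surrounding medium matter for that number? Going from the gas phase to the SMD (solvation model based on density) continuum model of acetonitrile at B3LYP-D3(BJ)/def2-SVP, in electronic energy, moves the barrier, counted from the separated molecules, by 0.5 kcal/mol, which counts as about the same. The far side of the path is a reaction energy in electronic energy with zero-point energy between the separate, relaxed molecules of the two sides at ωB97M-V/def2-TZVP//B3LYP-D3(BJ)/def2-SVP in the gas phase that comes to -45.1 kcal/mol. How high is the climb itself? The calculation arrives at a 17.5 kcal/mol barrier in electronic energy with zero-point energy above the separated molecules at ωB97M-V/def2-TZVP//B3LYP-D3(BJ)/def2-SVP in the gas phase. Set against it, the blind forecast of 20.0 kcal/mol for the barrier in electronic energy with zero-point energy above the separated molecules at ωB97M-V/def2-TZVP//B3LYP-D3(BJ)/def2-SVP in the gas phase lies 2.5 kcal/mol over the calculated value. That leaves the look of the saddle point: the blind forecast that the transition state would be early holds: this is an early transition state.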